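I begin with what the forecaster could see. It had the structures and the bonds that change. It could not see a single number from the calculation. I take the same view and write the step down: `[c:4]1(O)[cH:3][c:5]2c(C([C@H](O)[C@H](O2)c2ccc(c(c2)O)OC)=O)c(O)c1[C@H]1[C@H](O)[C@H]([C@@H]([C@@H](CO)O1)O)O.[CH3:1]>>[C:5]12[C@H:3]([CH3:1])[C:4](C(=C(O)C=2C([C@H](O)[C@@H](c2cc(O)c(cc2)OC)O1)=O)[C@H]1[C@H](O)[C@@H](O)[C@H](O)[C@H](O1)CO)O`

The drawing shows an addition of a small carbon radical to a ring carbon of a six-membered aromatic ring.

I read the drawing. In the substrate, C3 carries a hydrogen. It stands between C4, which bears a hydroxyl group, and C5, which bears the ring oxygen. In the product, C3 carries its hydrogen and the methyl carbon C1. The new bond is C3-C1. The unpaired electron is drawn on C4. In the product, C3-C4 and C5-C3 are drawn as single bonds.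

Now the reasoning. The forecaster reasoned that the strong new sigma bond would largely offset the lost aromatic stabilisation. It expected an exothermic step with an early transition state. The forecaster thought that the two oxygen donors made C3 electron-rich. That should not suit a nearly nucleophilic methyl radical. The forecaster judged that the hydroxyl-bearing carbon and conjugation toward the ketone would stabilise the developing radical, but it was mistaken about the ketone, which sits meta to C3 and so cannot delocalise the unpaired electron. It reasoned that the barrier should sit slightly under that of plain benzene. The forecaster argued that joining two separate species would cost considerable translational and rotational entropy. That cost should come on top of the electronic barrier. The forecaster concluded that the forming C3-C1 bond should stay long. It guessed one figure for the barrier and one for that length.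

I turn to the numbers. Values are gas-phase free energy (298 K, 1 atm, Grimme's treatment of low modes), counted from the separated molecules. A neural network potential named OrbMol v2 gave both geometries and energies.

My first question is how high the climb is. For the substrate meeting the methyl radical, the calculation finds an 18.3 kcal/mol barrier. The blind guess of 16.0 kcal/mol for the barrier ended up 2.3 kcal/mol too low. The barrier rests on one initial conformer.

Next I want the balance of the two sides. The step has a reaction energy of -2.3 kcal/mol between the isolated, relaxed molecules of both sides.

Now I look at the ring. The reactant has a C3-C4 length of 1.39 Å in the path's first minimum and C5-C3 measuring 1.38 Å at the path's reactant end. The transition state has C3-C4 at 1.41 Å at the transition state and C5-C3 measuring 1.40 Å at the saddle point. The product has C3-C4 at 1.50 Å at the product end and C5-C3 measuring 1.49 Å at the end of the path.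

That leaves the new bond. The product has C3-C1 measuring 1.54 Å at the product end. The transition state has C3-C1 at 2.18 Å in the transition state. The forecast of 2.30 Å for C3-C1 came out 0.12 Å too long. The potential imitates ωB97M-V/def2-TZVPD. A shift fitted to DFT on steps of this kind raised the energy of the separated reactants by four tenths of a kcal/mol.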